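On the left of `CCO[C@]1(C)C[C@@H:8]2[C:3](=O)[O:1][C@H:4]1[CH:5]=[CH:9]2>>O=[C:3]=[O:1].CCO[C@]1(C)C[CH:8]=[CH:9][CH:5]=[CH:4]1`, C4 bears the ring oxygen O1 and stands next to a quaternary carbon with an ethoxy group and a methyl group, while C8 bears the carbonyl carbon C3 and stands next to a methylene group. The double bond between C5 and C9 links C4 and C8 on the other side of the ring.

What must change? C8-C3 and C4-O1 break. C8-C9 and C5-C4 each rise to a double bond, C9-C5 drops to a single bond, and O1-C3 rises to a double bond. Carbon dioxide leaves, and a six-membered ring with two carbon-carbon double bonds stays behind. The step drawn here, read from left to right, is a retro-Diels-Alder loss of carbon dioxide from the bicyclic adduct of a 2-pyrone and an alkene.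

How high should the barrier be? The forecaster reasoned that the ethoxy group should have no strong effect on the saddle point. It reasoned that bridged lactones of this type should need moderate heating, and that this should fix the height of the barrier.

Where should the step end? The forecaster reasoned that the opening of the bicyclic framework and the formation of carbon dioxide should outweigh the lost sigma bonds. A simple ring diene as product was expected to keep the fall in electronic energy clear but moderate.

So how high is the saddle point? What follows is electronic energy at ωB97M-V/def2-TZVP on geometries from B3LYP-D3(BJ)/def2-SVP in the gas phase, with each barrier counted from the reactant at its lowest located minimum, wherever nothing else is named. The calculation finds a barrier that comes to 40.6 kcal/mol in electronic energy above the reactant at its lowest located minimum at ωB97M-V/def2-TZVP//B3LYP-D3(BJ)/def2-SVP in the gas phase. As to the height of this climb, the blind forecast of 31.0 kcal/mol for the barrier in electronic energy above the reactant at its lowest located minimum at ωB97M-V/def2-TZVP//B3LYP-D3(BJ)/def2-SVP in the gas phase lies 9.6 kcal/mol under the calculated value.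

What does the kind of energy do to that number? Counting zero-point energy gives a barrier that comes to 38.0 kcal/mol in electronic energy with zero-point energy above the reactant at its lowest located minimum at ωB97M-V/def2-TZVP//B3LYP-D3(BJ)/def2-SVP in the gas phase. Enthalpy brings a barrier that comes to 38.3 kcal/mol in enthalpy above the reactant at its lowest located minimum at ωB97M-V/def2-TZVP//B3LYP-D3(BJ)/def2-SVP in the gas phase. Free energy gives a barrier that comes to 37.5 kcal/mol in free energy (harmonic, 1 atm) above the reactant at its lowest located minimum at ωB97M-V/def2-TZVP//B3LYP-D3(BJ)/def2-SVP in the gas phase.

The treatment of low modes after Grimme gives each vibration an entropy between that of a harmonic oscillator and that of a free rotor, closer to the rotor the softer the vibration, and leaves zero-point energy and enthalpy harmonic. With it the saddle point stands at a barrier that comes to 37.6 kcal/mol in free energy (low modes after Grimme, 1 atm) above the reactant at its lowest located minimum at ωB97M-V/def2-TZVP//B3LYP-D3(BJ)/def2-SVP in the gas phase. With the standard state changed, the two treatments give a barrier that comes to 37.5 kcal/mol in free energy (harmonic, 1 M) above the reactant at its lowest located minimum at ωB97M-V/def2-TZVP//B3LYP-D3(BJ)/def2-SVP in the gas phase and a barrier that comes to 37.6 kcal/mol in free energy (low modes after Grimme, 1 M) above the reactant at its lowest located minimum at ωB97M-V/def2-TZVP//B3LYP-D3(BJ)/def2-SVP in the gas phase.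

Where does the step lead? The path ends at a reaction energy of -7.1 kcal/mol in electronic energy between the minima at the two ends of the path at ωB97M-V/def2-TZVP//B3LYP-D3(BJ)/def2-SVP in the gas phase. The geometry method gives a reaction energy of -10.7 kcal/mol in electronic energy between the minima at the two ends of the path at B3LYP-D3(BJ)/def2-SVP in the gas phase. The step closes with a reaction energy of -1.4 kcal/mol in electronic energy between the separate, relaxed molecules of the two sides at ωB97M-V/def2-TZVP//B3LYP-D3(BJ)/def2-SVP in the gas phase. The blind forecast of -12.0 kcal/mol for the reaction energy in electronic energy between the separate, relaxed molecules of the two sides at ωB97M-V/def2-TZVP//B3LYP-D3(BJ)/def2-SVP in the gas phase lies 10.6 kcal/mol under the calculated value.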